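Let us start with what you can read straight off the drawing of the reactant, `C=[C:2]=[C:8](/[C:4](O)=C/C)[NH2:9]`. C8 is the carbon to watch. It carries the amino nitrogen N9, it is doubly bonded to C2, and it holds C4 by a single bond. C2 is the middle carbon of an allene: a double bond to C8 on one side, a double bond to a terminal methylene on the other. C4 bears a hydroxyl group and is itself doubly bonded to a carbon that carries a methyl group.

Now look at the product, `C=[C:2]([C-:8]=[NH2+:9])/[C:4](O)=C/C`. What has moved? The whole hydroxy-substituted alkenyl group. C4-C8 breaks and C4-C2 forms, so C4 shifts from one carbon to its neighbour. C8 is left with only C2 and N9 as partners and is drawn with a negative formal charge, while N9 is drawn positive. C8-C2 drops to a single bond and C8-N9 rises to a double bond. At the saddle point C4, C2 and C8 make up a three-membered ring, and N9 stands outside it.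

That leaves you with questions. How high is the climb? Where along the path does the transition state lie? And how do the two bonds at C4 stand against each other there?

Two conventions, and then we walk. On the words we use for bonding, by bond order is meant the Wiberg bond order in the IAO basis, by charge the IAO charge. For the numbers on the vertical axis, energies are given in electronic energy at B3LYP-D3(BJ)/def2-SVP in the gas phase, unless something else is named, and a barrier is counted from the minimum at the reactant end of the path.

Begin at the reactant end and keep your eye on C4 and its two carbon partners. 3% into the stretch of the path in which the bonds change, the electronic energy at B3LYP-D3(BJ)/def2-SVP in the gas phase stands at 24.8 kcal/mol above the minimum at the reactant end of the path; C4-C2 is 2.14 Å long (bond order 0.07), C4-C8 is 1.50 Å long (0.95).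

What do you look at next? The same triangle again, at the top of the profile, with the two distances from C4 set side by side. 47% into that stretch the energy stands at 58.5 kcal/mol; C4-C2 is 1.70 Å long (bond order 0.60), C4-C8 is 1.69 Å long (0.61).

Is that point the saddle? Yes: the transition state lies at 47% of the stretch of the path in which the bonds change. And judged by how far the bond changes have come, the transition state is central.

Which of the two bonds at C4 has come further there? In the calculation, C4-C2 is further along than C4-C8 at the transition state. You can also ask where each bond passes its own midpoint: C4-C2 reaches half of its change at 42% of the stretch of the path in which the bonds change, and C4-C8 reaches half of its change at 53% of that stretch.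

Does the path pause anywhere between its two ends? The computed profile settles that: the path has a single stage.

Now the height. The migration of C4 has a barrier in electronic energy above the minimum at the reactant end of the path at B3LYP-D3(BJ)/def2-SVP in the gas phase that comes to 58.5 kcal/mol. Energies taken on the same geometries with the second functional yield a barrier in electronic energy above the minimum at the reactant end of the path at ωB97M-V/def2-TZVP//B3LYP-D3(BJ)/def2-SVP in the gas phase that comes to 60.3 kcal/mol.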